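The question is how high the barrier of the step `C[Si:7](C)(C1CCCC1)[CH2:3][C:2]#[N:5]>>C[Si:7](C)(C1CCCC1)[N:5]=[C:2]=[CH2:3]` stands and what its transition state looks like. On seeing the structures, the forecaster thought that silicon would bridge the two ends of the nitrile unit. As drawn, from left to right, this step is a 1,3 shift of silicon from carbon to nitrogen in alpha-silyl nitriles. In the reactant, Si7 carries two methyl groups, a cyclopentyl ring and the methylene carbon C3. C3 is bonded to the nitrile carbon C2, which is triple-bonded to N5. In the product, Si7 stands on N5, and C3, C2 and N5 form a chain with two double bonds. So Si7-C3 breaks and Si7-N5 forms, while C3-C2 rises to a double bond and C2-N5 goes from triple to double. The methyl groups and the cyclopentyl ring stay on Si7 from one side to the other.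

The forecaster reasoned that silicon would tolerate a five-coordinate-like environment at the transition state, so that both bonds could be long and partial at the same time. It thought that the two methyl groups and the cyclopentyl ring would add slightly to the barrier and leave the character of the step unchanged. It expected the nitrile carbon C2 to stay roughly linear until late in the step, and that would force acute angles around the bridge. The forecaster judged those angles and the strong carbon-silicon bond being broken to be what would build the barrier. The forecaster reasoned that the new nitrogen-silicon bond would be strong but that a ketenimine would be less stable than a nitrile, so the step should be close to thermoneutral or mildly uphill. From that balance the transition state should sit near the middle of the path. A roughly symmetric bridge was expected, with Si7-C3 stretched and Si7-N5 already formed to a bonding distance. The forecaster inferred a figure for the barrier and for each of the two lengths from these costs.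

Energy is the first matter to settle. For the energies, here the level is ωB97M-V/def2-TZVP//B3LYP-D3(BJ)/def2-SVP in the gas phase, energies are told in electronic energy and a barrier is measured from the reactant at its lowest located minimum, save where something else is named. The calculation gives a 52.7 kcal/mol barrier in electronic energy above the reactant at its lowest located minimum at ωB97M-V/def2-TZVP//B3LYP-D3(BJ)/def2-SVP in the gas phase. The blind forecast of 36.0 kcal/mol for the barrier in electronic energy above the reactant at its lowest located minimum at ωB97M-V/def2-TZVP//B3LYP-D3(BJ)/def2-SVP in the gas phase came out 16.7 kcal/mol too low. Across the full step stands a reaction energy that comes to 8.8 kcal/mol in electronic energy between the reactant and the product, each at its lowest located minimum at ωB97M-V/def2-TZVP//B3LYP-D3(BJ)/def2-SVP in the gas phase.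

Next comes the geometry of the saddle point, taken one bond at a time. Take the bond that breaks: the optimised structures have Si7-C3 measuring 1.93 Å at the reactant end of the path and Si7-C3 measuring 2.58 Å at the transition state. The forecast of 2.30 Å for Si7-C3 came out 0.28 Å too short. Then the bond that forms: the path has Si7-N5 measuring 1.78 Å at the product end of the path and Si7-N5 measuring 2.23 Å at the transition state. The forecast of 2.05 Å for Si7-N5 came out 0.18 Å too short.

The look of the transition state remains. For this question, bond orders are Wiberg bond orders in the IAO basis and charges are IAO charges, at B3LYP-D3(BJ)/def2-SVP. The two bonds to silicon show Si7-C3 with a bond order of 0.19 at the transition state and Si7-N5 with a bond order of 0.23. The nitrile unit has C3-C2 with a bond order of 1.37 and C2-N5 with a bond order of 2.30.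

Charge is the next thing to read. Silicon carries a charge of 1.11 e on Si7 at the reactant end of the path and a charge of 1.25 e on Si7 at the transition state. The nitrogen atom has a charge of -0.26 e on N5 at the reactant end of the path and a charge of -0.39 e on N5 at the transition state. The methylene carbon has a charge of -0.56 e on C3 at the reactant end of the path and a charge of -0.54 e on C3 at the transition state.

The overall shape closes the answer. At the transition state, Si7-C3 is further along than Si7-N5. Si7-C3 has covered 78% of the way to its product bond order at the transition state, and Si7-N5 has covered 26% of the way to its product bond order. The two forming and breaking bonds have made 52% of their change in bond order on average. The blind forecast that the transition state would be central holds: the transition state is central.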